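In `C1(=O)c2ccc(cc2CC1)OCCCCCN(C[C:4]#[CH:3])C.C1C(CCCC1)[N:8]=[N+:6]=[N-:1]>>[n:6]1[n:8]([c:4]([cH:3][n:1]1)CN(CCCCCOc1cc2CCC(=O)c2cc1)C)C1CCCCC1` the bonds to be made are C3-N1 and C4-N8. What of the bonds already present between the reacting atoms? C3-C4, N8-N6 and N6-N1 stay between the same atoms and appear as ring bonds in the product.

In kind, the step is a cycloaddition of an azide to a terminal alkyne that gives the 1,5-triazole.

What sits on the reacting atoms? C3 is the terminal carbon of the alkyne and carries one hydrogen. C4 carries a methylene group, which joins it to a tertiary amine nitrogen with a methyl group on it. From that nitrogen a chain of five methylene groups runs to an ether oxygen on the benzene ring of a bicyclic ketone. On the other partner, N8 carries the cyclohexyl ring, N6 has a formal positive charge and the terminal atom N1 has a formal negative charge. The substituted nitrogen N8 pairs with C4, and the terminal nitrogen N1 pairs with the hydrogen-bearing C3.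

How high does this arrangement lie in energy?

The source of the coordinates and energies is OrbMol v2 (a neural network potential). The potential aims to copy ωB97M-V with def2-TZVPD. Geometries and energies both include a correction from a small network trained on related steps at the potential's target DFT level.

How close are these pairs at the saddle point? The optimised structure shows C3-N1 at 2.12 Å and C4-N8 at 2.17 Å in the transition state. The product, for comparison, has C3-N1 measuring 1.35 Å at the product end and C4-N8 measuring 1.36 Å at the path's end.

Distances are one description of the new bonds, and bond orders are another. Here GFN2-xTB provided both the charges and the Wiberg bond orders. The saddle point shows a C3-N1 bond order of 0.29 in the transition structure and a C4-N8 bond order of 0.24.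

What has become of the bonds that the partners bring with them? The carbon pair of the alkyne has a C3-C4 bond order of 2.58. In the azide chain the calculation shows an N8-N6 bond order of 1.47 and an N6-N1 bond order of 2.06.

Which partner gives electrons to the other? The substrate has given up electron density at the saddle point, and the cyclohexyl azide has taken up electron density at the transition state.

Values are gas-phase electronic energy, counted from the two partners' complex.

For this step the calculation shows an activation barrier of 24.4 kcal/mol. The start is one located arrangement of the partners, in one conformer, which need not be the lowest.

Where does the triazole product lie? The two sides of the step are separated by an energy change of -69.3 kcal/mol from one end of the path to the other.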